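Question: for the step `[nH]1[cH:4][n:1][c:6]([CH3:3])[cH:9]1>>N1[CH+:4][NH:1][C:6](=[CH2:3])[CH-:9]1`, how high is the barrier, and what does the transition state look like?

The forecaster thought of a hydrogen shift inside one molecule. The drawn structures show this much. In the reactant `[CH3:3][c:6]1[cH:9][nH][cH:4][n:1]1` the methyl carbon C3 carries H3 and is joined to the ring carbon C6, and C6 is joined to the ring nitrogen N1. In the product `[CH2:3]=[C:6]1[CH-:9]N[CH+:4][NH:1]1` the former H3 stands on N1, C3 is an exocyclic methylene carbon, C4 is drawn with a positive formal charge and C9 with a negative one. C3-H3 breaks and N1-H3 forms, and the reacting atoms C3, C6, N1 and H3 make a ring of four atoms.

The forecaster reasoned that a hydrogen bridging two centres held so close by the framework could lie along neither bond axis. It reasoned that both changing bonds would therefore be poorly aligned, and that the barrier should be intrinsically high. The forecaster argued, mistakenly, that the methyl hydrogen would have no special activation; in fact that hydrogen is heterobenzylic, and so somewhat activated by the aromatic ring. It thought that the product would give up the ring's cyclic sextet and would carry separated charges, so that it should lie well above the reactant in energy. From this the forecaster inferred that the transition state should look like the product. It expected the bond from C3 to H3 to be substantially stretched, and it expected the bond from N1 to H3 to be the shorter of the two. The barrier was expected to stand well above that of an ordinary proton transfer.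

Now the calculation, geometry to begin with. The hydrogen starts from a C3-H3 distance of 1.10 Å at the reactant end of the path and ends at an N1-H3 distance of 1.01 Å at the product end of the path. In between, the calculation gives 1.17 Å for N1-H3 and 1.81 Å for C3-H3 at the transition state. To say how far each bond has gone a convention is needed: by bond order is meant the Wiberg bond order in the IAO basis, by charge the IAO charge, at B3LYP-D3(BJ)/def2-SVP. On that footing the calculation gives a bond order of 0.30 for C3-H3 at the transition state and a bond order of 0.58 for N1-H3. In terms of progress, C3-H3 stands at 69% of its change in bond order, and N1-H3 stands at 65% of its change in bond order. As for the sequence, along the path C3-H3 and N1-H3 change together, and along the path the bonds change in one stage. The charges tell where the electrons of the old bond stay: the calculation finds C3 with a charge of -0.39 e at the reactant end of the path and then C3 with a charge of -0.68 e at the transition state. The migrating atom itself goes from H3 with a charge of 0.14 e at the reactant end of the path to H3 with a charge of 0.26 e at the transition state.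

For the energies a convention comes in as well: energies are given in electronic energy at ωB97M-V/def2-TZVP//B3LYP-D3(BJ)/def2-SVP in the gas phase, unless something else is named, and a barrier is counted from the minimum at the reactant end of the path. The calculation gives a barrier of 82.6 kcal/mol in electronic energy above the minimum at the reactant end of the path at ωB97M-V/def2-TZVP//B3LYP-D3(BJ)/def2-SVP in the gas phase. For the step as a whole it gives a reaction energy of 52.6 kcal/mol in electronic energy between the minima at the two ends of the path at ωB97M-V/def2-TZVP//B3LYP-D3(BJ)/def2-SVP in the gas phase. How much hangs on the functional can be asked too: on this one geometry the barrier in electronic energy above the minimum at the reactant end of the path in the gas phase comes to 81.3 kcal/mol at B3LYP-D3(BJ)/def2-SVP, 83.4 kcal/mol at M06-2X/def2-TZVP and 82.6 kcal/mol at ωB97M-V/def2-TZVP.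

The verdicts follow, guess by guess. On the height of the climb, the blind forecast of 72.0 kcal/mol for the barrier in electronic energy above the minimum at the reactant end of the path at ωB97M-V/def2-TZVP//B3LYP-D3(BJ)/def2-SVP in the gas phase came out 10.6 kcal/mol too low. On the place of the saddle point along the path, the blind forecast that the transition state would be late holds: this is a late transition state. On the new bond to nitrogen, the blind forecast of 1.32 Å for N1-H3 at the transition state came out 0.15 Å too long, which counts as a hit. On the old bond to carbon, the forecast of 1.42 Å for C3-H3 came out 0.39 Å too short.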